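`C[C:2](C)=[N+:3]=[N-:9].CC(=O)[C:4](C)=[CH2:7]`

Five atoms make up the ring in which the bonds change at the saddle point: C2, N3 and N9 of `C[C:2](C)=[N+:3]=[N-:9]`, and C4 and C7 of `CC(=O)[C:4](C)=[CH2:7]`. What has to happen among them can be read from the drawn structures. C2-C7 forms between the carbon end of the diazo unit and the methylene end of the enone. N9-C4 forms between the terminal nitrogen and the carbon that carries the methyl and the acetyl group. C2-N3 drops to a single bond, and C7-C4 drops to a single bond as well. What results is `CC(=O)[C@:4]1(C)[N:9]=[N:3][C:2](C)(C)[CH2:7]1`. In the transition state, the carbonyl of the acetyl group is s-cis to the reacting C7-C4 double bond.

A sceptic asks at once: a barrier at which level, in which medium, and counted from where? For what comes next, the level is B3LYP-D3(BJ)/def2-SVP in the gas phase and the energies are given in electronic energy, unless something else is named; a barrier is counted from the separated molecules. The saddle point and the minima on both sides were optimised at that level; each of the other levels enters as a single point on those structures.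

Two things are open. How many kilocalories does the barrier owe to the dispersion term? And what does a change of basis set do to it, with the structures kept?

On the dispersion question, the computed answer is that at B3LYP-D3(BJ)/def2-SVP, in electronic energy, the D3(BJ) dispersion term lowers the barrier, counted from the separated molecules, by 9.2 kcal/mol.

On the basis set, the single points show that going from B3LYP-D3(BJ)/def2-SVP to B3LYP-D3(BJ)/def2-TZVP//B3LYP-D3(BJ)/def2-SVP, in electronic energy in the gas phase, raises the barrier, counted from the separated molecules, by 3.0 kcal/mol.

With the shifts known, how high is the barrier itself at each of the three levels? The geometry's own level comes at the head of the list, then the level that lacks the dispersion term, then the level with the other basis set: keeping the structures of the saddle point and of the minima on both sides as B3LYP-D3(BJ)/def2-SVP gave them, the barrier in electronic energy above the separated molecules in the gas phase is 1.8 kcal/mol at B3LYP-D3(BJ)/def2-SVP, 11.0 kcal/mol at B3LYP/def2-SVP and 4.8 kcal/mol at B3LYP-D3(BJ)/def2-TZVP.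

One question is left, and it concerns the two sides of the step and leaves the saddle point aside: what does ring closure return? At the geometry's own level the calculation finds a -35.3 kcal/mol reaction energy in electronic energy between the separate, relaxed molecules of the two sides at B3LYP-D3(BJ)/def2-SVP in the gas phase. The single points with the dispersion term left out yield a -26.7 kcal/mol reaction energy in electronic energy between the separate, relaxed molecules of the two sides at B3LYP/def2-SVP//B3LYP-D3(BJ)/def2-SVP in the gas phase. The third level has a -30.7 kcal/mol reaction energy in electronic energy between the separate, relaxed molecules of the two sides at B3LYP-D3(BJ)/def2-TZVP//B3LYP-D3(BJ)/def2-SVP in the gas phase. Outside that comparison, ωB97M-V/def2-TZVP, which benchmarks usually find more accurate, gives this step a barrier of 5.6 kcal/mol and a reaction energy of -42.3 kcal/mol on the same geometries.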